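I look at the drawing before anything else: `C[S:1]Cc1ccoc1.CO[CH2:6][Br:4]>>CO[CH2:6][S@@+:1](C)Cc1ccoc1.[Br-:4]`. S1 sits between a methyl group and a methylene that leads to a furan ring. That ring has five atoms, and one of them is oxygen. C6 carries a methoxy group, Br4 and two hydrogens. So the oxygen of the methoxy group stands one bond from the reacting carbon. On the left I count two neutral molecules. On the right I count a cation and a bromide anion. S1 ends up with three carbon groups and the positive charge. S1-C6 forms and C6-Br4 breaks. Those are the two bonds that change, and I hold on to them. As drawn, from left to right, this step is a bimolecular alkylation of a sulfide by an alkyl halide to a sulfonium salt.

How high should this climb be? The forecaster expected a low barrier. It reasoned that a lone pair of the methoxy oxygen would donate into C6 at the saddle point. It thought that a primary carbon would cost the attacking sulfur very little. It judged bromide to be a good leaving group. The forecaster thought that the furan ring would neither help nor hurt much.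

And where should the step end? The forecaster expected the electronic energy to run modestly downhill. It reasoned that the continuum would stabilise the two ions strongly. The forecaster expected the methoxy group to stabilise the product somewhat.

That settles the structures, and I turn to the calculation. Energies are given in electronic energy at ωB97M-V/def2-TZVP//B3LYP-D3(BJ)/ma-def2-SVP (with p functions on hydrogen) in a conductor-like polarizable continuum model of acetonitrile, unless something else is named, and a barrier is counted from the separated molecules; the geometries were optimised in that medium too. My first question is the height of the saddle point. The calculation finds a barrier in electronic energy above the separated molecules at ωB97M-V/def2-TZVP//B3LYP-D3(BJ)/ma-def2-SVP (with p functions on hydrogen) in a conductor-like polarizable continuum model of acetonitrile that comes to 7.2 kcal/mol. The blind forecast of 9.0 kcal/mol for the barrier in electronic energy above the separated molecules at ωB97M-V/def2-TZVP//B3LYP-D3(BJ)/ma-def2-SVP (with p functions on hydrogen) in a conductor-like polarizable continuum model of acetonitrile came out 1.8 kcal/mol too high, which counts as a hit.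

Now I walk through the kinds of energy, one at a time. I start from that bare electronic value and change one thing per step. With zero-point energy I get a barrier in electronic energy with zero-point energy above the separated molecules at ωB97M-V/def2-TZVP//B3LYP-D3(BJ)/ma-def2-SVP (with p functions on hydrogen) in a conductor-like polarizable continuum model of acetonitrile that comes to 7.5 kcal/mol. Enthalpy is next, and I note a barrier in enthalpy above the separated molecules at ωB97M-V/def2-TZVP//B3LYP-D3(BJ)/ma-def2-SVP (with p functions on hydrogen) in a conductor-like polarizable continuum model of acetonitrile that comes to 7.9 kcal/mol. The activation quantity that sets a rate constant is the gap between saddle point and start with heat and entropy both counted at a given temperature. Free energy brings a barrier in free energy (harmonic, 1 atm) above the separated molecules at ωB97M-V/def2-TZVP//B3LYP-D3(BJ)/ma-def2-SVP (with p functions on hydrogen) in a conductor-like polarizable continuum model of acetonitrile that comes to 17.9 kcal/mol. The low modes come next, and I write down a barrier in free energy (low modes after Grimme, 1 atm) above the separated molecules at ωB97M-V/def2-TZVP//B3LYP-D3(BJ)/ma-def2-SVP (with p functions on hydrogen) in a conductor-like polarizable continuum model of acetonitrile that comes to 19.8 kcal/mol. The standard state is the final switch, and I end this series on a barrier in free energy (low modes after Grimme, 1 M) above the separated molecules at ωB97M-V/def2-TZVP//B3LYP-D3(BJ)/ma-def2-SVP (with p functions on hydrogen) in a conductor-like polarizable continuum model of acetonitrile that comes to 17.9 kcal/mol.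

Next I ask where the count begins. Two partners can start apart, or they can start as a complex at the reactant end of the path. Counted from the complex of the two partners the barrier in electronic energy at B3LYP-D3(BJ)/ma-def2-SVP (with p functions on hydrogen) in a conductor-like polarizable continuum model of acetonitrile is 3.8 kcal/mol higher than counted from the separated molecules. One caution: in a basis of this size each partner borrows the other's basis functions once the two are close, which lowers the complex and the transition state by a few kcal/mol against the separated molecules (basis-set superposition). The other zero brings a barrier in electronic energy above the complex of the two partners at ωB97M-V/def2-TZVP//B3LYP-D3(BJ)/ma-def2-SVP (with p functions on hydrogen) in a conductor-like polarizable continuum model of acetonitrile that comes to 10.1 kcal/mol. In free energy the same zero carries a barrier in free energy (low modes after Grimme, 1 M) above the complex of the two partners at ωB97M-V/def2-TZVP//B3LYP-D3(BJ)/ma-def2-SVP (with p functions on hydrogen) in a conductor-like polarizable continuum model of acetonitrile that comes to 10.4 kcal/mol.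

That leaves the far end of the step. The step delivers a reaction energy in electronic energy between the separate, relaxed molecules of the two sides at ωB97M-V/def2-TZVP//B3LYP-D3(BJ)/ma-def2-SVP (with p functions on hydrogen) in a conductor-like polarizable continuum model of acetonitrile that comes to -2.7 kcal/mol. The blind forecast of -8.0 kcal/mol for the reaction energy in electronic energy between the separate, relaxed molecules of the two sides at ωB97M-V/def2-TZVP//B3LYP-D3(BJ)/ma-def2-SVP (with p functions on hydrogen) in a conductor-like polarizable continuum model of acetonitrile came out 5.3 kcal/mol too low. The path ends with a reaction energy in electronic energy between the minima at the two ends of the path at ωB97M-V/def2-TZVP//B3LYP-D3(BJ)/ma-def2-SVP (with p functions on hydrogen) in a conductor-like polarizable continuum model of acetonitrile that comes to -5.7 kcal/mol. The same path shows a reaction energy in electronic energy between the minima at the two ends of the path at B3LYP-D3(BJ)/ma-def2-SVP (with p functions on hydrogen) in a conductor-like polarizable continuum model of acetonitrile that comes to -5.4 kcal/mol.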